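Take nothing on trust, and begin with the drawings. `N[C:1](O)=[O:8].C/[CH:9]=[CH:13]\N>>C[C@H:9]1[C@@:1](N)(O)[O:8][C@H:13]1N` is the first reaction, and `N=[C:7]=[N:10][CH:4]=[CH2:12].O=[CH:5]O>>[H]/N=[C:7](/[N:10]=[CH:4]\[CH3:12])[C:5](=O)O` is the second reaction. Which barrier is the higher, that of carbamic acid closing a four-membered ring with an enamine or that of formic acid passing its carbon and hydrogen to a vinyl carbodiimide, and does the gap between them stay the same from electronic energy to free energy?

Check the first reaction atom by atom. Carbamic acid is a single carbon, C1, that carries an amino group, a hydroxyl group and a double bond to the oxygen O8. Its partner is a three-carbon enamine, with a double bond between C9 and C13, a methyl group on C9 and an amino group on C13. Two new bonds have to appear. C9-C1 forms, joining the methyl-bearing carbon of the enamine to the carbon of the acid. C13-O8 forms, joining the amino-bearing carbon to the carbonyl oxygen. Neither new bond costs a bond that breaks outright. C13-C9 drops to a single bond, and C1-O8 drops to a single bond, with each pair of atoms still joined. So C1, O8, C13 and C9 close a ring of four atoms in the product, three carbons and one oxygen: an oxetane. At the transition state the reacting atoms form a ring of four atoms.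

The product has what neither starting molecule had. It is one molecule with a ring and with no double bond anywhere. C1 carries four single bonds, to its amino group, its hydroxyl group, O8 and C9. C9 keeps its methyl group and C13 keeps its amino group. C1, C9 and C13 are all drawn as stereocentres, each with a configuration of its own. Every hydrogen stays on the atom that bore it at the start.

Now the second reaction, by the same check. Formic acid is a carbon, C5, that carries a double-bonded oxygen, a hydroxyl group and the hydrogen H5. Its partner is a vinyl carbodiimide, a chain of five heavy atoms: a terminal nitrogen with one hydrogen is double-bonded to C7, C7 is double-bonded to N10, N10 is single-bonded to C4, and C4 is double-bonded to the methylene end C12. The list of changes here has six bonds, and it reads along the chain. C5-C7 forms, tying the carbon of the acid to the middle carbon of the carbodiimide. C12-H5 forms, placing the hydrogen on the methylene end. C5-H5 breaks, and no other bond in the list is lost outright. The remaining three shift along the chain: C7-N10 drops to a single bond, C4-N10 rises to a double bond, and C12-C4 drops to a single bond. Read as a loop, C5, C7, N10, C4, C12 and H5 are six atoms, and at the transition state the reacting atoms form a ring of six atoms.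

Yet the product is drawn with no ring at all: it is one open chain. C12 is now the carbon of a methyl group on C4, C4 is double-bonded to N10, and N10 is single-bonded to C7. C7 keeps its double bond to the terminal nitrogen and carries a carboxylic acid group built on C5. The hydroxyl group and the double-bonded oxygen stay on C5 from start to end.

Put the two drawings next to each other. Each reaction begins with two molecules and ends with one, and each pair of starting molecules counts eight heavy atoms. In each, an acid carbon gains a new bond to carbon, and a carbon-carbon double bond ends up single. The carbonyl tells them apart: the oxygen of carbamic acid becomes a ring atom, and the double-bonded oxygen of formic acid stays as it was. Count the bonds to hydrogen as well: ten across the two molecules of the first reaction and six across those of the second. All ten stay where they are, and of the six one moves, H5 going from one carbon to another. A ring in one product and an open chain in the other separate the pair too, and so do the groups each molecule bears. Side by side, one or more of the bonds that form or break in the second reaction end at a hydrogen atom, in the first reaction none does; both start from two molecules and end as one; the two are paired because their electronic barriers lie within 5.0 kcal/mol, their heavy atoms within three, they share no molecule and are not of one class.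

The level is ωB97M-V/def2-TZVP on geometries from B3LYP-D3(BJ)/def2-SVP in the gas phase throughout; each barrier is counted from the separated molecules. Temperature 298.15 K; zero-point and thermal terms from a frequency calculation at B3LYP-D3(BJ)/def2-SVP. The first reaction's barrier in kcal/mol: electronic energy 40.0; with zero-point energy 41.5; enthalpy 40.2; free energy (harmonic, 1 atm) 55.1; free energy (low modes after Grimme, 1 M) 53.2. For the second reaction, in kcal/mol: 44.9 in electronic energy, 44.2 with zero-point energy, 43.0 as an enthalpy, 56.8 as a free energy (harmonic, 1 atm), 54.9 as a free energy (low modes after Grimme, 1 M).

Each drawing has two molecules on its left and one on its right. From 1 atm to 1 M both free-energy barriers fall by 1.9 kcal/mol at 298.15 K (RT ln 24.46): in each reaction two molecules become one saddle point. Apart from the standard state, the last step moves the first reaction's barrier by about -0.1 and the second's by about 0.0 kcal/mol: the low modes' treatment after Grimme.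

The second reaction's barrier is the higher in both: by 4.9 kcal/mol in electronic energy and by 1.7 kcal/mol in free energy (low modes after Grimme, 1 M), a gap narrower by 3.2 kcal/mol. Zero-point energy gives +2.2, the step to enthalpy -0.1, the step to free energy +1.1 and the last step 0.0 kcal/mol to the first reaction's barrier less the second's: in sum +3.2 kcal/mol, from -4.9 kcal/mol in electronic energy to -1.7 kcal/mol in free energy (low modes after Grimme, 1 M); a plus raises the first reaction's barrier against the second's. No other step moves the gap as far as zero-point energy does; among pairs of this kind (a hydrogen at the changing bonds in one reaction alone; both from two molecules to one) drawn as this one is, computed alike, in which one step leads at all, it is that step in 57 of every 100. With zero-point energy the second reaction's barrier changes by -0.7 and the first reaction's by +1.5 kcal/mol: the lower step, by 2.2 kcal/mol, is the second reaction's.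

C5-H5 breaks in formic acid, where it ties the hydrogen to the carbon that bears both oxygens. In the calculation, the first reaction has ten modes above 2,500 cm-1 in the two separate molecules and ten at the saddle point; the second has six and five; in both the first count equals the number of bonds to hydrogen atoms; the second reaction has one such mode fewer at its saddle point and one bond to hydrogen that breaks, C5-H5; the first reaction has none fewer and none that breaks. Sort the stretches of bonds to hydrogen in both reactions from everything else, and the modes above 2,500 cm-1 move the first reaction's barrier by -0.4 and the second's by -4.6 kcal/mol: the second reaction's part is the lower by 4.2 kcal/mol; all other modes together move the first's by +1.9 and the second's by +3.9 kcal/mol. Our pair has its moving hydrogen in the formic acid reaction, and, as in 67 of 100 pairs of this kind, the reaction with a hydrogen among the atoms whose bonds form or break has the lower zero-point step; this share is counted over all pairs of the kind, and asks only which zero-point step is the lower. In the second reaction one stretch of a bond to hydrogen, a mode above 2,500 cm-1, is there in the two separate molecules and not at the saddle point: that of the bond that breaks; its zero-point energy comes off the barrier; of the 4.2 kcal/mol that the modes above 2,500 cm-1 put between the two zero-point steps, all other modes together take back 2.0 kcal/mol.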